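The question asks which bonds change first in the reaction `C[CH:3]=[C:2](O)O.C/[N:1]=[CH:9]\C>>C[N:1]1[C:2](O)(O)[CH:3](C)[CH:9]1C`, what the path looks like and how high its barrier stands. On the alkene side, C2 carries two hydroxyl groups and is double-bonded to C3, which carries a methyl group and one hydrogen. On the imine side, C9 carries a methyl group and one hydrogen and is double-bonded to N1, which carries a methyl group of its own. In the drawn product N1, C2, C3 and C9 make up a four-membered ring, and every one of these substituents is still in place. Two bonds form, C9-C3 and N1-C2, and no bond breaks outright. C2-C3 drops to a single bond, and so does C9-N1.

From these structures the forecaster reasoned that the two hydroxyl groups would push electron density onto C3 and make it strongly nucleophilic. It reasoned that C9 would be the electrophilic site of the imine. The forecaster argued that the partners would be too polarized for the two new bonds to form in step. It expected the carbon-carbon bond to come first, with C3 pushing onto C9. Positive charge should then build on C2, where the two hydroxyl groups would stabilize it, and negative charge should gather on N1. The forecaster concluded that N1 would then attack C2 on a downhill stretch, so the path should run in two stages through a single barrier. The forecaster judged that the transition state would resemble the reactant complex, so it should be early. The forecaster argued that a strong nucleophile would meet an imine without activation, and it guessed a value for the barrier from that balance.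

What remains is to follow the path from the reactant end to the product end. Two conventions apply. The level is B3LYP-D3(BJ)/def2-SVP in the gas phase and the energies are given in electronic energy, unless something else is named; a barrier is counted from the complex of the two partners. By bond order is meant the Wiberg bond order in the IAO basis.

The place to look at is the pair of new contacts, C9-C3 and N1-C2. 2% into the stretch of the path in which the bonds change, the electronic energy at B3LYP-D3(BJ)/def2-SVP in the gas phase stands at 27.5 kcal/mol above the complex of the two partners; C9-C3 is 2.36 Å long (bond order 0.09), N1-C2 is 2.70 Å long (0.03).

Where does the transition state lie? The transition state lies at 37% of the stretch of the path in which the bonds change. Which of the two contacts is in front at the saddle point? At the transition state, N1-C2 is less advanced than C9-C3. The blind forecast that the transition state would be early holds: judged by how far the bond changes have come, the transition state is early.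

How high does the energy stand there? The calculation arrives at a barrier of 57.4 kcal/mol in electronic energy above the complex of the two partners at B3LYP-D3(BJ)/def2-SVP in the gas phase. Beside it stands a barrier of 55.7 kcal/mol in electronic energy above the complex of the two partners at ωB97M-V/def2-TZVP//B3LYP-D3(BJ)/def2-SVP in the gas phase. On the height of the climb, the blind forecast of 22.0 kcal/mol for the barrier in electronic energy above the complex of the two partners at B3LYP-D3(BJ)/def2-SVP in the gas phase lies 35.4 kcal/mol under the calculated value.

Do the two new bonds change together or one after the other? C9-C3 reaches half of its change at 31% of the stretch of the path in which the bonds change. N1-C2 reaches half of its change at 57% of that stretch. The blind forecast that C9-C3 would change before N1-C2 along the path holds: along the path N1-C2 lags behind C9-C3. The shape of the path comes next: the forecast that the path would run in two stages does not hold: the path has a single stage.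

The next place to look is N1-C2, the contact that closes the ring. 49% into the stretch of the path in which the bonds change, the electronic energy at B3LYP-D3(BJ)/def2-SVP in the gas phase stands at 48.7 kcal/mol above the complex of the two partners; C9-C3 is 1.62 Å long (bond order 0.90), N1-C2 is 2.34 Å long (0.38).

At 49% of that stretch the path is not yet at its end: the energy there lies 55.9 kcal/mol above the minimum at the product end of the path. The step has a reaction energy in electronic energy between the minima at the two ends of the path at B3LYP-D3(BJ)/def2-SVP in the gas phase that comes to -7.2 kcal/mol.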